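Question: follow the step `O=[C:3]1[CH:2]=[C:7](c2cccc(F)c2)[CH2:5]1>>O=[C:3]=[CH:2][C:7](c1cccc(F)c1)=[CH2:5]` from the reactant end of the path to the product end, and state how high its barrier stands.

Answer: at the reactant end stands `O=[C:3]1[CH:2]=[C:7](c2cccc(F)c2)[CH2:5]1`. The reactant holds a four-membered ring of carbon atoms, with a carbonyl group in it and a fluorophenyl group on it. Read round the ring by labels: C3 carries the carbonyl oxygen and is bonded to C2 and to C5; C2 carries one hydrogen and is bonded to C7 by the ring's double bond; C7 carries the fluorophenyl group; C5 is a methylene carbon between C7 and C3. At the product end stands `O=[C:3]=[CH:2][C:7](c1cccc(F)c1)=[CH2:5]`, an open chain. There C3 has double bonds to oxygen and to C2, C2 has a single bond to C7, and C7 has a double bond to the methylene end C5. The fluorophenyl group stays on C7 in both structures, and the oxygen stays on C3.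

The step drawn here, read from left to right, is an electrocyclic ring opening of a cyclobutenone to a vinylketene.

Comparing the two drawings, C3-C5 breaks. C3-C2 rises to a double bond, C7-C5 rises to a double bond, and C2-C7 drops to a single bond. What stands open is how the energy and C3-C5 run between those two structures.

Two conventions apply from here on. Read every energy as electronic energy at B3LYP-D3(BJ)/def2-SVP in the gas phase unless the sentence names something else, and every barrier as measured from the minimum at the reactant end of the path. The charges are IAO charges and the bond orders are of Wiberg's kind, in the IAO basis.

The bond to look at along the path is C3-C5. What length and bond order does it have near the middle of the stretch? Once 49% of the stretch of the path in which the bonds change lies behind, the electronic energy at B3LYP-D3(BJ)/def2-SVP in the gas phase has come to 24.8 kcal/mol above the minimum at the reactant end of the path; C3-C5 measures 2.06 Å (bond order 0.51). Where along the stretch does C3-C5 reach the midpoint of its change? C3-C5 reaches half of its change at 51% of the stretch of the path in which the bonds change.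

Where does the transition state lie? 55% of that stretch lies before the transition state. Judged by how far the bond change has come at the transition state, 56% (under 40% early, over 60% late), the transition state is central; the per cent of the stretch says where it lies on the way, which is another measure. How high does the transition state stand? The calculation gives a barrier of 25.2 kcal/mol at B3LYP-D3(BJ)/def2-SVP in the gas phase, in electronic energy, above the minimum at the reactant end of the path. Beside it stands a barrier of 27.6 kcal/mol at ωB97M-V/def2-TZVP//B3LYP-D3(BJ)/def2-SVP in the gas phase, in electronic energy, above the minimum at the reactant end of the path. The path runs in one stage.

The bond to look at next is again C3-C5. What is left of C3-C5 at the close of the stretch? Once 97% of the stretch of the path in which the bonds change lies behind, the electronic energy at B3LYP-D3(BJ)/def2-SVP in the gas phase has come to 12.4 kcal/mol above the minimum at the reactant end of the path; C3-C5 measures 2.45 Å (bond order 0.11).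

From the point at 97% of that stretch the energy has 11.1 kcal/mol yet to fall to the minimum at the product end of the path. The step has a 1.3 kcal/mol reaction energy at B3LYP-D3(BJ)/def2-SVP in the gas phase, in electronic energy, between the minima at the two ends of the path.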